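`CC/[N:8]=[CH:6]/[N:4](C)[C:5](C)=O>>CC[N:8](/[CH:6]=[N:4]/C)[C:5](C)=O`

`CCC/[C:6](=[N:8]\CC)[N:4](C)[C:5](C)=O>>CCC/[C:6]([N:8](CC)[C:5](C)=O)=[N:4]\C`

Each of the two reactions drawn here, read from left to right, is a 1,3-shift of an acyl group between the two nitrogens of an amidine.

The single change between the two structures stands on C6: the hydrogen member carries a hydrogen atom there, and the propyl member carries a straight propyl chain. Every other atom of the two reactants is the same. Each reactant is an amidine built around C6, a carbon joined to two nitrogens, N4 and N8. N4 bears a methyl group and an acetyl group, whose carbonyl carbon is C5. N8 bears an ethyl group and is double-bonded to C6. In both reactions, C5-N8 forms and C5-N4 breaks. N4-C6 rises to a double bond, and C6-N8 drops to a single bond. The changed group is on neither of the two bonds that form or break. It sits on C6, next to N4, the atom that loses the acetyl group, and next to N8, the atom that gains it. Each product is an amidine again and an isomer of its reactant. N8 now carries the ethyl and acetyl groups, N4 carries the methyl group alone, and the group on C6 stays where it was.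

Gaps of 1.0 kcal/mol or less are left uncalled; every barrier below is an electronic energy in the gas phase; the zero of both barriers is the reactant at its lowest located minimum; the energies at both levels rest on the geometries optimised at B3LYP-D3(BJ)/def2-SVP.

The hydrogen member's barrier stands at 43.4 kcal/mol and the propyl member's at 33.2 kcal/mol at M06-2X/def2-TZVP: the two lie 10.2 kcal/mol apart, and the propyl member has the lower barrier.

At ωB97M-V/def2-TZVP the calculation gives 41.6 kcal/mol for the hydrogen member and 31.3 kcal/mol for the propyl member: the two lie 10.3 kcal/mol apart, and the propyl member has the lower barrier.

Set against M06-2X/def2-TZVP, ωB97M-V/def2-TZVP moves the hydrogen member's barrier by -1.8 kcal/mol and the propyl member's by -1.9 kcal/mol; with its sign, as the propyl member's barrier less the hydrogen member's, the gap reads -10.2 kcal/mol and then -10.3 kcal/mol: a move of 0.1 kcal/mol.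

Among 71 counted pairs that 64 reactions of the class form, by size, the median move is 1.8 kcal/mol for a barrier and 0.2 kcal/mol for a gap, and eight gaps of ten move by 0.6 kcal/mol or less; of the 47 pairs whose gap is called at M06-2X/def2-TZVP, the order is kept at ωB97M-V/def2-TZVP by 45, turned round by none and too close to call for 2; this pair is one of those counted.

With a further pair of the class in view, the estimate of the gap at ωB97M-V/def2-TZVP is the gap at M06-2X/def2-TZVP, to within 0.6 kcal/mol in eight cases of ten; the barriers themselves move at least twice as far: 1.8 kcal/mol in the median against 0.2 kcal/mol; what is counted is how the change of level carries through a pair, not the error of either level.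

Worked on this pair: a move of 0.1 kcal/mol, within the 0.6 kcal/mol that eight of ten keep; and the order stands: the lower barrier is the propyl member's at M06-2X/def2-TZVP and at ωB97M-V/def2-TZVP.

How often such an estimate holds was counted on some computed cases of the class; for further cases it may hold less often.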